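Notes on `C1CC1[N+:9](=[CH2:1])[O-:3].C[C:7]#[C:8]C1CCC1>>C[C:7]1=[C:8](C2CCC2)[CH2:1][N:9](C2CC2)[O:3]1`.

The forecaster's first thought on seeing these structures was that the unsubstituted methylene carbon C1 should lead the attack.

Worth reading the drawing properly before going on. The step drawn here, read from left to right, is a 1,3-dipolar cycloaddition of a nitrone to an alkyne. Partner A is `[CH2:1]=[N+:9]([O-:3])C1CC1`, which bears C1, O3 and N9, and partner B is `C[C:7]#[C:8]C1CCC1`, which bears C7 and C8. In partner A, C1 is the methylene end, doubly bonded to N9. N9 also carries O3 and a cyclopropyl group, with a formal plus charge on N9 and a formal minus charge on O3. In partner B, the triple bond joins C7, which carries a methyl group, to C8, which carries a cyclobutyl group. Two bonds form, C1-C8 and O3-C7, and a ring of five atoms closes: C1, N9, O3, C7 and C8. C1-N9 drops to a single bond and C7-C8 drops to a double bond in the same step.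

Now the rest of the forecast, kept short. The forecaster reasoned that the methyl and cyclobutyl groups would be weakly donating and would give the alkyne only a weak electronic bias. The barrier should then be governed mainly by the intrinsic cost of bending a linear alkyne and rehybridizing the dipole. The forecaster inferred its barrier from that cost and from the lack of any activating group on an internal alkyne.

For the geometry, the forecaster judged the nitrone carbon to be the more polarizable terminus and mistook it for the more nucleophilic one, which in a nitrone is the oxygen. On that view of the carbon, the oxygen end should close later, and the forecaster expected C1-C8 to be the shorter of the two forming distances at the transition state. Both distances were expected to stay well above bonding values, and the alkyne should be only partly bent. The forecaster concluded that the transition state would be central.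

Now the calculation. To keep the conventions straight for later: unless something else is named, an energy here is an electronic energy at ωB97M-V/def2-TZVP on geometries from B3LYP-D3(BJ)/def2-SVP in the gas phase and a barrier is counted from the separated molecules. On the overall shape, the path runs in one stage. The whole step comes with a -50.6 kcal/mol reaction energy between the separate, relaxed molecules of the two sides, in electronic energy at ωB97M-V/def2-TZVP//B3LYP-D3(BJ)/def2-SVP in the gas phase.

How high is the climb? One reading is a barrier of 10.0 kcal/mol above the separated molecules, in electronic energy at B3LYP-D3(BJ)/def2-SVP in the gas phase. The other is a barrier of 14.6 kcal/mol above the separated molecules, in electronic energy at ωB97M-V/def2-TZVP//B3LYP-D3(BJ)/def2-SVP in the gas phase. The blind forecast of 18.0 kcal/mol for the barrier in electronic energy above the separated molecules at ωB97M-V/def2-TZVP//B3LYP-D3(BJ)/def2-SVP in the gas phase was 3.4 kcal/mol too high.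

What does reaching the saddle point cost each partner? Partner A carries an electronic distortion energy of partner A of 13.5 kcal/mol at B3LYP-D3(BJ)/def2-SVP in the gas phase. Partner B carries an electronic distortion energy of partner B of 11.4 kcal/mol at B3LYP-D3(BJ)/def2-SVP in the gas phase. Against these stands an electronic interaction energy of -14.8 kcal/mol between the two distorted partners at the transition state at B3LYP-D3(BJ)/def2-SVP in the gas phase.

Now the orbitals. Partner A has the HOMO of partner A at -6.1 eV at B3LYP-D3(BJ)/def2-SVP and the LUMO of partner A at -0.7 eV at B3LYP-D3(BJ)/def2-SVP. Partner B has the HOMO of partner B at -6.7 eV at B3LYP-D3(BJ)/def2-SVP and the LUMO of partner B at 1.2 eV at B3LYP-D3(BJ)/def2-SVP. The gap from the HOMO of partner B to the LUMO of partner A at B3LYP-D3(BJ)/def2-SVP, 6.0 eV, is smaller than the gap from the HOMO of partner A to the LUMO of partner B at B3LYP-D3(BJ)/def2-SVP, 7.4 eV.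

On to the two forming bonds, one at a time. For the carbon-carbon bond, the optimised structure has a C1-C8 distance of 2.13 Å at the transition state. The forecast of 2.20 Å for C1-C8 was 0.07 Å too long, which counts as a hit. For the carbon-oxygen bond, the same structure has an O3-C7 distance of 2.17 Å. The forecast of 2.35 Å for O3-C7 was 0.18 Å too long. For scale, compare a C1-C8 distance of 1.51 Å at the product end of the path and an O3-C7 distance of 1.38 Å.

A convention for the electronic numbers: the charges are IAO charges and the bond orders are of Wiberg's kind, in the IAO basis, at B3LYP-D3(BJ)/def2-SVP. The forming bonds stand at a bond order of 0.37 for C1-C8 at the transition state and a bond order of 0.29 for O3-C7. The bonds present from the start show a bond order of 1.37 for C1-N9, a bond order of 2.39 for C8-C7 and a bond order of 1.22 for N9-O3.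

Charges next, each beside its starting value. C1 has a charge of -0.25 e on C1 at the reactant end of the path and a charge of -0.18 e on C1 at the transition state. O3 has a charge of -0.52 e on O3 at the reactant end of the path and a charge of -0.46 e on O3 at the transition state. The partners as wholes carry a net charge of -0.01 e on partner A at the transition state and a net charge of 0.01 e on partner B at the transition state.

How far along is the step at the saddle point? C1-C8 has covered 37% of the way to its product bond order at the transition state, and O3-C7 has covered 28% of the way to its product bond order. The two forming bonds have made 33% of their change in bond order on average. The calculation also has a synchronicity of 0.86 at the transition state. The blind forecast that the transition state would be central does not hold: this is an early transition state.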